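Let us take this one slowly, starting from the drawing. You have `CC(=O)Oc1c[c:4]([O:5][CH2:6][CH:1]=[CH2:3])[cH:2][cH:7][cH:10]1`, a benzene ring carrying two oxygen substituents. One is an acetate ester, and it plays no part in the list of bonds that change. The other is an allyl ether: ring carbon C4 holds O5, O5 holds the methylene C6, C6 is joined to C1, and C1 carries the terminal methylene C3. Next to C4 in the ring stands C2, which bears a hydrogen, and beyond it come C7 and C10, each with a hydrogen as well.

Now look at the product, `CC(=O)OC1=C[C:4](=[O:5])[C@H:2]([CH2:3][CH:1]=[CH2:6])[CH:7]=[CH:10]1`. What has happened? The allyl group has left the oxygen and sits on C2, attached through the carbon that was its free end. So C2-C3 forms and O5-C6 breaks. Around them the drawing shifts. C4-O5 rises to a double bond, giving a ketone. C6-C1 rises to a double bond, while C1-C3 drops to a single bond. C2 now holds four single bonds, one of them still to its hydrogen, so the ring is a cyclohexadienone. Count the atoms that pass the change around: C2, C3, C1, C6, O5, C4. At the transition state these six form a ring, and the calculation finds it in the boat shape. C7 and C10 lie outside that ring.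

That leaves you with three questions. Do the two sigma bonds change together or one after the other? Where on the path does the transition state lie? How high is it?

Two conventions before we walk. For the energies, the level is B3LYP-D3(BJ)/def2-SVP in the gas phase and the energies are given in electronic energy, unless something else is named; a barrier is counted from the minimum at the reactant end of the path. For the bonds, by bond order is meant the Wiberg bond order in the IAO basis.

Start on the reactant side and keep your eye on two distances, the ether bond from O5 to C6 and the gap between C2 and C3. In the calculation, at 23% of the stretch of the path in which the bonds change the electronic energy at B3LYP-D3(BJ)/def2-SVP in the gas phase is 28.1 kcal/mol above the minimum at the reactant end of the path, with C2-C3 at 2.58 Å (bond order 0.08), O5-C6 at 1.81 Å (0.64). Set the two bond orders side by side yourself.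

What do you look at next? The same pair of contacts, now at the top of the profile. There, at 54% of that stretch the energy is 36.6 kcal/mol, with C2-C3 at 2.28 Å (bond order 0.33), O5-C6 at 2.20 Å (0.25). Is that point the saddle point itself? Yes: the transition state lies at 54% of the stretch of the path in which the bonds change.

How high is the top, then? The path's own summit corresponds to a barrier of 36.6 kcal/mol in electronic energy above the minimum at the reactant end of the path at B3LYP-D3(BJ)/def2-SVP in the gas phase. A single-point energy on the same geometries yields a barrier of 43.1 kcal/mol in electronic energy above the minimum at the reactant end of the path at ωB97M-V/def2-TZVP//B3LYP-D3(BJ)/def2-SVP in the gas phase.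

One question remains, the one about sequence. Do the breaking and the forming bond move as a pair? Followed from end to end, along the path O5-C6 changes before C2-C3.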